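`CC[C:5](=O)[O:3]/[C:9](C)=[N:2]/Cc1ccccc1`

I start with what both reactions share. C5 is a carbonyl carbon with an ethyl group. O3 links C5 to C9. C9 carries a methyl group and a double bond to N2. I write down the benzyl reaction: `CC[C:5](=O)[O:3]/[C:9](C)=[N:2]/Cc1ccccc1>>CC[C:5](=O)[N:2](Cc1ccccc1)[C:9](C)=[O:3]`. And the 4-bromophenyl reaction: `CC[C:5](=O)[O:3]/[C:9](C)=[N:2]/c1ccc(Br)cc1>>CC[C:5](=O)[N:2](c1ccc(Br)cc1)[C:9](C)=[O:3]`.

Now I read the bonds off the drawings. N2-C5 forms. O3-C5 breaks. C9-O3 rises to a double bond. C9-N2 drops to a single bond. So the acyl group around C5 moves from O3 to N2, and C9 ends up as a second carbonyl carbon on N2. That is the step in both cases. I am settled on it.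

What differs? One group, and it stands on N2. In the benzyl member, a methylene carbon sits between N2 and the ring. In the 4-bromophenyl member, a ring carbon is bonded straight to N2, and the bromine stands on the opposite ring carbon. N2 is a reacting atom: it is the atom that receives C5. So the change is attached right at an atom that gains a bond.

That gives me my questions. What happens to the barrier? How far has N2-C5 come at the transition state in each member? How far has O3-C5 gone? What charges sit on the reacting atoms? Where does each step end?

The barrier comes first. For all the energies here, the level is ωB97M-V/def2-TZVP//B3LYP-D3(BJ)/def2-SVP in the gas phase, the energies are given in electronic energy and a barrier is counted from the reactant at its lowest located minimum, unless something else is named. Going from the benzyl member to the 4-bromophenyl member raises the barrier in electronic energy above the reactant at its lowest located minimum at ωB97M-V/def2-TZVP//B3LYP-D3(BJ)/def2-SVP in the gas phase by 1.1 kcal/mol, from 18.9 kcal/mol to 20.0 kcal/mol.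

Now I go to the transition states. N2 carries the varied group. The bond to ask about next is N2-C5, and then O3-C5. After those I want the charges on N2, O3 and C5. For these quantities, bond orders are Wiberg bond orders in the IAO basis and charges are IAO charges, at B3LYP-D3(BJ)/def2-SVP. Setting the two members side by side, the two members are about the same in the share of its change in bond order that N2-C5 has made, the share of its change in bond order that O3-C5 has made, the charge on N2, the charge on O3 and the charge on C5, all at the transition state.

Where does the saddle point stand on the path? The transition state is central in both members.

Now I go to the end of the path. In both products, N2 is bonded to C5, to C9 and to a carbon of the varied group. The reaction energy in electronic energy between the reactant and the product, each at its lowest located minimum at ωB97M-V/def2-TZVP//B3LYP-D3(BJ)/def2-SVP in the gas phase for the benzyl member, -16.0 kcal/mol, is lower than that for the 4-bromophenyl member, -11.6 kcal/mol.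

I look at the barrier once again. The barrier in electronic energy above the reactant at its lowest located minimum at B3LYP-D3(BJ)/def2-SVP in the gas phase for the benzyl member, 17.3 kcal/mol, and that for the 4-bromophenyl member, 17.5 kcal/mol, are about the same.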